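At the reactant end of the path stand the terminal alkyne `C#CCc1cccc(Cl)c1` and the boron compound `CB(Cl)Cl`. The step as drawn is `Clc1cccc(C[C:5]#[CH:6])c1.C[B:8](Cl)[Cl:3]>>C[B:8](Cl)/[C:5](Cc1cccc(Cl)c1)=[CH:6]\[Cl:3]`. The step drawn here, read from left to right, is a haloboration of an alkyne, boron and the halogen adding to one side over four centres.

In the alkyne, C5 carries the methylene group that links it to the benzene ring, and C6 carries the terminal hydrogen. The ring bears its chlorine and the methylene group in a meta relation, and the drawing leaves both of them untouched. B8 holds a methyl group and two chlorine atoms, and Cl3 is the chlorine that changes its place. Comparing the two sides of the arrow gives the bonds at stake: C5-B8 is a new bond, C6-Cl3 is a new bond, B8-Cl3 breaks, and C5-C6 drops to a double bond. Two bonds form and one breaks. B8 has three substituents on both sides of the arrow. Its methyl group and its other chlorine stay in place. C5, C6, B8 and Cl3 are the four centres of the step.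

For the path of this step, here the level is B3LYP-D3(BJ)/def2-SVP in the gas phase, energies are told in electronic energy and a barrier is measured from the complex of the two partners, save where something else is named. In the same way, by bond order is meant the Wiberg bond order in the IAO basis.

Where does the transition state lie? The transition state lies at 34% of the stretch of the path in which the bonds change. Attention there goes to C5, C6, B8 and Cl3. 34% into the stretch of the path in which the bonds change, the electronic energy at B3LYP-D3(BJ)/def2-SVP in the gas phase stands at 22.1 kcal/mol above the complex of the two partners; C5-B8 is 1.70 Å long (bond order 0.64), C6-Cl3 is 2.39 Å long (0.29), B8-Cl3 is 1.97 Å long (0.77). The climb to this saddle point comes out as a barrier of 22.1 kcal/mol at B3LYP-D3(BJ)/def2-SVP in the gas phase, in electronic energy, above the complex of the two partners. Beside it stands a barrier of 24.0 kcal/mol at ωB97M-V/def2-TZVP//B3LYP-D3(BJ)/def2-SVP in the gas phase, in electronic energy, above the complex of the two partners.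

How far have the three bonds come at the transition state? The three forming and breaking bonds have made 42% of their change in bond order at the transition state, on average: by that measure (under 40% early, over 60% late) it is central; where it lies on the way, in per cent of the stretch, is another measure. Which of them has come furthest? C5-B8 is further along than C6-Cl3 at the transition state, and C5-B8 is further along than B8-Cl3 at the transition state.

Along the path the bonds change in one stage. Do the two bonds of the migrating chlorine, C6-Cl3 and B8-Cl3, change together or one after the other? Along the path C6-Cl3 and B8-Cl3 change together. C6-Cl3 reaches half of its change at 42% of the stretch of the path in which the bonds change, and B8-Cl3 reaches half of its change at 44% of that stretch.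

Further along the path, the bonds to read are again C5-B8, C6-Cl3 and B8-Cl3. 75% into the stretch of the path in which the bonds change, the electronic energy at B3LYP-D3(BJ)/def2-SVP in the gas phase stands at 0.9 kcal/mol below the complex of the two partners; C5-B8 is 1.56 Å long (bond order 0.94), C6-Cl3 is 1.80 Å long (0.98), B8-Cl3 is 2.57 Å long (0.17). At 75% of that stretch the path is not yet at its end: the energy there lies 9.5 kcal/mol above the minimum at the product end of the path. The calculation gives a reaction energy of -10.4 kcal/mol at B3LYP-D3(BJ)/def2-SVP in the gas phase, in electronic energy, between the minima at the two ends of the path.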